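`O=[N+]([O-])c1ccc([N:2]=[N+:3]=[N-:6])cc1.O=C1OC(=O)[CH:5]=[CH:4]1`

Five atoms make up the ring in which the bonds change: N2, N3 and N6 of the azide group, and C4 and C5 of the carbon-carbon double bond. The reaction as drawn is `O=[N+]([O-])c1ccc([N:2]=[N+:3]=[N-:6])cc1.O=C1OC(=O)[CH:5]=[CH:4]1>>O=C1OC(=O)[C@@H:5]2[N:6]=[N:3][N:2](c3ccc([N+](=O)[O-])cc3)[C@H:4]12`. As drawn, from left to right, this step is a 1,3-dipolar cycloaddition of an azide to an alkene.

Read the drawing atom by atom. The azide group is a chain of three nitrogens, with a formal positive charge on the middle atom N3 and a formal negative charge on the terminal atom N6. N2 carries a benzene ring, and a nitro group stands para to it on that ring. C4 and C5 belong to a five-membered ring that also holds two carbonyl groups and a ring oxygen between them. Each of these two carbons keeps its hydrogen in the drawn product.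

Two bonds form: N2-C4 and N6-C5. C4-C5 drops to a single bond, and so does N2-N3. The drawn product has a new five-membered ring of N2, N3, N6, C5 and C4, which shares the edge C4-C5 with the ring of the reactant. In that new ring N3 and N6 are joined by a double bond, and the three nitrogens carry no formal charge.

What stands open? Where on the path does the transition state lie, how high is the barrier, and how long are the two new bonds on either side of the transition state?

Throughout, the level is B3LYP-D3(BJ)/def2-SVP in the gas phase, the energies are given in electronic energy and a barrier is counted from the complex of the two partners, unless something else is named. Bond orders are Wiberg bond orders in the IAO basis.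

How long are N2-C4 and N6-C5 on the climb to the transition state? In the calculation, at 26% of the stretch of the path in which the bonds change, the electronic energy at B3LYP-D3(BJ)/def2-SVP in the gas phase is 12.9 kcal/mol above the complex of the two partners, with N2-C4 at 2.28 Å (bond order 0.14), N6-C5 at 2.43 Å (0.12).

Where does the transition state lie? In the calculation, the transition state lies at 51% of the stretch of the path in which the bonds change.

How far have the bond changes come by then? Judged by how far the bond changes have come at the transition state, 39% on average (under 40% early, over 60% late), the transition state is early; the per cent of the stretch says where it lies on the way, which is another measure.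

How high is the barrier at that point? The calculation gives a barrier of 17.9 kcal/mol above the complex of the two partners, in electronic energy at B3LYP-D3(BJ)/def2-SVP in the gas phase. Beside it stands a barrier of 22.5 kcal/mol above the complex of the two partners, in electronic energy at ωB97M-V/def2-TZVP//B3LYP-D3(BJ)/def2-SVP in the gas phase. Along the path the bonds change in one stage.

How long are N2-C4 and N6-C5 on the far side of the barrier? In the calculation, at 73% of the stretch of the path in which the bonds change, the electronic energy at B3LYP-D3(BJ)/def2-SVP in the gas phase is 10.3 kcal/mol above the complex of the two partners, with N2-C4 at 1.78 Å (bond order 0.69), N6-C5 at 1.89 Å (0.66). At 73% of that stretch the path is not yet at its end: the energy there lies 25.3 kcal/mol above the minimum at the product end of the path. The step comes out with a reaction energy of -15.0 kcal/mol between the minima at the two ends of the path, in electronic energy at B3LYP-D3(BJ)/def2-SVP in the gas phase.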